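Notes to self, so I can rebuild this step from the drawing later. In the ring of `O=c1o[cH:8][cH:7][cH:2][cH:6]1`, C8 is bonded to the ring oxygen and C6 is bonded to the carbonyl carbon of the lactone, with C7 and C2 between them. In `CCC[CH:4]=[CH2:1]`, C4 carries the propyl chain and C1 is an unsubstituted methylene end. The reaction as drawn is `O=c1o[cH:8][cH:7][cH:2][cH:6]1.CCC[CH:4]=[CH2:1]>>CCC[C@H:4]1[C@H:8]2OC(=O)[C@H:6]([CH:2]=[CH:7]2)[CH2:1]1`. The step drawn here, read from left to right, is a Diels-Alder reaction of a 2-pyrone with an alkene. Two bonds form, C6-C1 and C8-C4, while C1-C4, C2-C6 and C7-C8 drop to single bonds and C2-C7 rises to a double bond in the bicyclic lactone.

The forecaster mistakenly reasoned that the ring oxygen would push electron density onto C8 and make it the nucleophilic end, though that oxygen in fact makes the far end, C6, the nucleophilic one. It reasoned, again mistakenly, that the lactone carbonyl would pull density away from C6 and make it the electrophilic end, though the carbonyl in fact makes C8 the electrophilic one. The propyl group on C4 should act as a weak donor, which would put the largest coefficient of the filled alkene orbital on C1. From the forecaster's mistaken pairing one would expect C6-C1 to run ahead of C8-C4 along the path. The forecaster expected one stage with one transition state and no intermediate, since the alkene should be too unpolar to carry a zwitterion. The pyrone would have to give up part of its ring delocalisation, and the alkene would bring no activation to offset that. The forecaster judged the barrier from those two costs. Two pi bonds would become two sigma bonds, and the forecaster reasoned that this release of energy would keep the transition state central.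

Now to the path. Here the level is B3LYP-D3(BJ)/def2-SVP in the gas phase, energies are told in electronic energy and a barrier is measured from the complex of the two partners, save where something else is named. Bond orders are Wiberg bond orders in the IAO basis. In the calculation, with C6-C1 and C8-C4 as the bonds to watch, the point at 2% of the stretch of the path in which the bonds change has an electronic energy at B3LYP-D3(BJ)/def2-SVP in the gas phase of 10.6 kcal/mol above the complex of the two partners, with 2.68 Å for C6-C1 (bond order 0.05), 2.64 Å for C8-C4 (0.06).

Where does the transition state lie? The transition state is reached at 47% of the stretch of the path in which the bonds change. The blind forecast that the transition state would be central does not hold: at the transition state the two forming bonds stand, on average, at 39% of their change in bond order; under 40% counts as early and over 60% as late, so it is early; the per cent of the stretch measures something else, the place on the way.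

How high does it stand? The calculation gives a barrier of 25.4 kcal/mol at ωB97M-V/def2-TZVP//B3LYP-D3(BJ)/def2-SVP in the gas phase, in electronic energy, above the complex of the two partners. The path's own figure is a barrier of 22.6 kcal/mol at B3LYP-D3(BJ)/def2-SVP in the gas phase, in electronic energy, above the complex of the two partners. The blind forecast of 24.0 kcal/mol for the barrier in electronic energy above the complex of the two partners at B3LYP-D3(BJ)/def2-SVP in the gas phase lies 1.4 kcal/mol over the calculated value and counts as a hit.

Do C6-C1 and C8-C4 change together or one after the other? C6-C1 reaches half of its change at 55% of the stretch of the path in which the bonds change, and C8-C4 reaches half of its change at 54% of that stretch. At the transition state, C8-C4 and C6-C1 are about equally far along. That leaves the sequence: the blind forecast that C6-C1 would change before C8-C4 along the path stays open: the calculation does not settle it.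

And the shape of the path? The forecast that the path would run in one stage holds: the path has a single stage.

C6-C1 and C8-C4 once again: the point at 49% of the stretch of the path in which the bonds change has an electronic energy at B3LYP-D3(BJ)/def2-SVP in the gas phase of 22.6 kcal/mol above the complex of the two partners, with 2.23 Å for C6-C1 (bond order 0.39), 2.17 Å for C8-C4 (0.41). The path goes on beyond the point at 49% of that stretch: the energy there is still 43.4 kcal/mol above the minimum at the product end of the path. The whole step comes to a -20.8 kcal/mol reaction energy at B3LYP-D3(BJ)/def2-SVP in the gas phase, in electronic energy, between the minima at the two ends of the path.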